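`Fc1cccc(-c2cccc[c:7]2[N+:1]#[C-:8])c1`

On C7 of `Fc1cccc(-c2cccc[c:7]2[N+:1]#[C-:8])c1` stands an isocyano group: C7 is bonded to N1, N1 is triply bonded to C8, and C8 is bonded to nothing further. N1 carries the formal positive charge and C8 the formal negative charge. N1 and C8 bear no other substituent. C7 is a carbon of a benzene ring and bears no hydrogen. Of its two ring neighbours, one bears a hydrogen and the other carries a second benzene ring, which places the isocyano group ortho to the bond that joins the two rings. The second ring bears a fluorine, meta to that same bond. The step as drawn is `Fc1cccc(-c2cccc[c:7]2[N+:1]#[C-:8])c1>>Fc1cccc(-c2cccc[c:7]2[C:8]#[N:1])c1`. The step drawn here, read from left to right, is a rearrangement of an isocyanide to a nitrile.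

Two bonds change. C7-C8 forms and C7-N1 breaks. The atom bonded to C7 is nitrogen on the left of the arrow and carbon on the right. In `Fc1cccc(-c2cccc[c:7]2[C:8]#[N:1])c1`, C7 bears C8, C8 is triply bonded to N1, and N1 ends the chain as the nitrogen of a cyano group. The triple bond between the two atoms of the group is drawn on both sides of the arrow, and neither forms nor breaks as drawn. The formal charges on N1 and C8 stand in the reactant alone, for the product is drawn with none. C7 keeps its two ring neighbours, and the cyano group of the product stands ortho to the bond between the rings, where the isocyano group stood. The fluorine, the second ring and the bond that joins the rings are drawn alike on both sides. The step has one reactant and one product, and both hold the same atoms. The change in connection is confined to C7, N1 and C8, the three labelled atoms of the reaction.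

A bond's progress is the share made of its change in Wiberg bond order from end to end of the path; the energies, electronic, in the gas phase, at B3LYP-D3(BJ)/def2-SVP, count from the minimum at the reactant end of the path. The barrier comes to 42.2 kcal/mol, the reaction energy to -19.4 kcal/mol. At the saddle point C7-C8 measures 1.64 Å (bond order 0.69) and C7-N1 measures 1.79 Å (bond order 0.45). At the saddle point the two forming and breaking bonds have come 61% of their way on the mean; its class, 195 steps computed alike, has a median of 61%, with eight of ten from 53% to 62%: this step lies at that median. Beside two other classes computed alike, from the most downhill on, each with its median reaction energy and the median of how far the bonds have come at its saddle points: a 1,3-dipolar cycloaddition of a sulfine (a thiocarbonyl oxide) to an alkyne, 405 steps: -57.5 kcal/mol, 30%; this step's class, 195 steps: -19.3 kcal/mol, 61%; a 1,3-dipolar cycloaddition of nitrous oxide to an alkene, 71 steps: +0.9 kcal/mol, 42%. Eight of ten or more of the steps of this step's class keep within 8 points of its median; allow for as much on a next step of the class. At the more reliable ωB97M-V/def2-TZVP the median reaction energy for the 1,3-dipolar cycloaddition of a sulfine to an alkyne would be about -50 kcal/mol in place of -57.5 kcal/mol. At ωB97M-V/def2-TZVP the median reaction energy for the 1,3-dipolar cycloaddition of nitrous oxide to an alkene would be about -5 kcal/mol in place of +0.9 kcal/mol, so over half of the steps counted for it are downhill, not uphill.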